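The forecaster reasoned from charge the moment it saw these structures. On our board we have `c1c(Cl)cc(c(c1C(N(C1CCCC1)C[C@@](OCC(F)(F)F)([NH2+:5]CCC)[O-:2])=O)O)Cl.[nH:10]1cccc[c:4]1=[O:9]>>C(CC)[NH:5][C@](OCC(F)(F)F)(CN(C(c1cc(Cl)cc(Cl)c1O)=O)C1CCCC1)[OH:2].[c:4]1(cccc[n:10]1)[OH:9]`. In kind, the step is a proton relay by way of 2-pyridone that turns a zwitterionic tetrahedral adduct into the neutral form.

Let us read the drawing slowly. On the left, N5 bears a positive charge and H5, and O2 bears a negative charge, with both atoms on the same tetrahedral carbon. The pyridone holds H10 on N10 and has O9 on C4. On the right, the former H10 is bonded to O2 and the former H5 is bonded to O9, and both charges are gone. Two bonds form, O2-H10 and H5-O9, and two break, N5-H5 and N10-H10.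

Now let us follow the forecaster's thinking. It reasoned that the gas phase offered nothing to stabilize the separated charges. The forecaster judged the substrate a very high-energy species. It expected the alkoxide oxygen to be extremely basic and the ammonium to be a strong acid. The forecaster argued that neutralizing both charges should release a great deal of energy. The forecaster concluded that the barrier should mainly reflect the reorganization of heavy atoms rather than any intrinsic difficulty.

The two hydrogens came next in its thinking. The forecaster reasoned that the alkoxide oxygen was the driving force. It pictured H10 moving first and lying largely on O2 at the saddle point. The O2-H10 distance should therefore be only modestly longer than a normal hydroxyl bond. The N5-H5 distance should be moderately stretched beyond its normal length, with H5 closer to N5 or roughly shared with O9.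

Now we turn to the calculation. The source of coordinates and energies is the neural network potential OrbMol v2. Counting starts at the minimum on the reactant side, in gas-phase electronic energy; at the reactant end the molecules lie together as one complex.

We take the height of the step. The computation shows a barrier that comes to 5.9 kcal/mol. The blind forecast of 3.0 kcal/mol for the barrier ended up 2.9 kcal/mol too low. One conformer and arrangement of the partners was followed, and a lower one may exist.

Let us go on to the bonds themselves. GFN2-xTB yielded the Wiberg bond orders. On the pyridone we have N10-H10 measuring 1.05 Å in the path's first minimum, and then N10-H10 measuring 1.30 Å in the transition state, with an N10-H10 bond order of 0.42. Its oxygen gives us H5-O9 measuring 1.29 Å at the transition state and H5-O9 measuring 0.99 Å at the path's product end. The saddle point also carries an H5-O9 bond order of 0.35 in the transition structure and an O9-C4 bond order of 1.32.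

Now we look at O2-H10, where the saddle point carries an O2-H10 bond order of 0.45. The two pictures give us O2-H10 measuring 0.99 Å at the product end of the path and O2-H10 measuring 1.19 Å at the transition state. The guess of 1.15 Å for O2-H10 ended up 0.04 Å too short.

That leaves the nitrogen of the substrate, where the saddle point carries an N5-H5 bond order of 0.53. The reactant side has N5-H5 of length 1.05 Å at the reactant end of the path, and the saddle point has N5-H5 of length 1.21 Å at the saddle. The forecast of 1.20 Å for N5-H5 turned out 0.01 Å too short. The potential imitates ωB97M-V/def2-TZVPD. A fit to DFT on like steps lowered the energy of the saddle point by three tenths of a kcal/mol. The electronic energies contain no zero-point energy, while a hydrogen moves in this step.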